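In `CC(C)(C)OC(=O)C[S:4][O:2][CH2:3][C:7]#[CH:1]>>CC(C)(C)OC(=O)C[S@@:4]([CH:1]=[C:7]=[CH2:3])=[O:2]`, the sulfur atom S4 stands between O2 and a methylene group, and that methylene group is attached to the carbonyl carbon of a tert-butyl ester. O2 is in turn bonded to the methylene carbon C3, and C3 is bonded to C7, the inner carbon of a terminal alkyne whose outer carbon, C1, bears one hydrogen. As drawn, from left to right, this step is a [2,3]-sigmatropic rearrangement of a propargylic sulfenate to an allenyl sulfoxide. The reacting atoms run as an open chain in the reactant, in the order S4, O2, C3, C7, C1. The two ends of this chain, S4 and C1, become bonded: C1-S4 forms, and C3-O2 breaks. Three further bonds change their order: C7-C3 rises to a double bond, O2-S4 rises to a double bond, and C1-C7 drops from a triple to a double bond. At the saddle point the reacting atoms form a ring of five atoms. The tert-butyl ester and the methylene group next to it stand outside the list of changing bonds and are unchanged on both sides. In the product, `[CH2:3]=[C:7]=[CH:1][S@@:4](=[O:2])CC(=O)OC(C)(C)C`, the new unit is the allene C1, C7, C3, with C7 doubly bonded to both of its neighbours. C1 now bears S4 and one hydrogen, C3 is a terminal methylene end, and S4 bears doubly bonded O2, C1 and the methylene group of the ester side, and is drawn as a stereocentre.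

Geometries from B3LYP-D3(BJ)/def2-SVP; on them electronic energies in the gas phase, barriers from the reactant at its lowest located minimum. This step's barrier is 26.7 kcal/mol at M06-2X/def2-TZVP and 24.6 kcal/mol at ωB97M-V/def2-TZVP: it moves by -2.1 kcal/mol. Among the 66 steps of its class computed alike the median move is -1.8 kcal/mol; between -2.5 kcal/mol and -1.5 kcal/mol lie eight of ten: this step lies inside that span. The barrier at M06-2X/def2-TZVP with the class's median added came within 0.7 kcal/mol of the barrier at ωB97M-V/def2-TZVP in eight of ten or more of these steps: allow for as much on a next step of the class. For this step the sum is 24.9 kcal/mol and the barrier at ωB97M-V/def2-TZVP 24.6 kcal/mol: 0.3 kcal/mol apart, within the allowance; taken as it is, the barrier at M06-2X/def2-TZVP misses that at ωB97M-V/def2-TZVP by 2.1 kcal/mol; this step is itself among the 66 steps counted.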